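`C[Se@@:2](=[O:5])[CH2:6][CH2:9]c1ccc(C#N)cc1`

Which bonds change in the step drawn here, and between which named atoms?

Se2 carries a methyl group, O5 by a double bond, and the methylene carbon C6; the neighbour of C6 is C9, which carries H9, a second hydrogen and a benzene ring with a cyano group para to C9: `C[Se@@:2](=[O:5])[CH2:6][CH2:9]c1ccc(C#N)cc1>>C[Se:2][OH:5].N#Cc1ccc([CH:9]=[CH2:6])cc1`. As drawn, from left to right, this step is a selenoxide syn elimination.

The left side is one molecule, `C[Se@@:2](=[O:5])[CH2:6][CH2:9]c1ccc(C#N)cc1`, in which Se2 is drawn with a defined configuration among its three different substituents and O5 is bonded to selenium alone. H9, C9, C6, Se2 and O5 form an unbroken chain in this molecule. The right side holds two molecules. In `C[Se:2][OH:5]`, Se2 bears the methyl group and O5, the selenium-oxygen bond is drawn single, and O5 bears the former H9. In `[CH2:6]=[CH:9]c1ccc(C#N)cc1`, C6 is a methylene end and C9 carries one hydrogen and the ring. H9-O5 is the new bond, as H9 passes from C9 to O5. H9-C9 breaks, and C6-Se2 breaks as well, which separates the two product molecules. C9-C6 rises to a double bond.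

The energies are electronic, in the gas phase; only the level of the energy changes: the geometries are those of B3LYP-D3(BJ)/def2-SVP; reaction energies are differences between the separate, relaxed molecules of the two sides. The reaction energy of this step is -5.9 kcal/mol at B3LYP/def2-SVP, 2.6 kcal/mol at B3LYP-D3(BJ)/def2-SVP, a shift of +8.5 kcal/mol; the two levels give the reaction energy opposite signs. For this class (99 counted steps), the median shift is +8.2 kcal/mol, with eight of ten between +6.4 kcal/mol and +11.7 kcal/mol; this step is among those counted and lies inside that span. For a further step of this class, add 8.2 kcal/mol to the value at B3LYP/def2-SVP, and the result estimates its reaction energy at B3LYP-D3(BJ)/def2-SVP, allowing 3.5 kcal/mol (how far the span above reaches from its median); what the margin covers is the shift's spread among the counted steps, not the error of either level. Applied to this step, the rule turns -5.9 kcal/mol into 2.3 kcal/mol (plus 8.2 kcal/mol), where B3LYP-D3(BJ)/def2-SVP gives 2.6 kcal/mol, a gap of 0.3 kcal/mol, inside the margin.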